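The bonds to be made and broken in `C[C:6]#[N+:5][C-:7](c1cccc(F)c1)[CH:8]=[C:2](C)[CH3:3]>>C/[CH:6]=[N:5]/[C:7](c1cccc(F)c1)=[CH:8]\[C:2](C)=[CH2:3]` are H3-C6, which forms, and H3-C3, which breaks. The step drawn here, read from left to right, is a [1,6] shift of hydrogen from a methyl group, cis to the dipole on the far carbon of the vinyl group, to the nitrile carbon of a C-vinyl nitrile ylide, giving a 2-azatriene.

What is the reactant? It is an open chain of six heavy atoms, running from C6 through N5, C7, C8 and C2 to C3. C6 bears a methyl group and is triply bonded to N5, which carries the formal positive charge. C7 carries the formal negative charge and bears a phenyl ring with a fluorine at the meta position. C7 is also joined to C8, a vinyl carbon with one hydrogen. C8 is double bonded to C2, and C2 bears two methyl groups, one of which is C3, the carbon that holds H3.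

Which atoms lie between the two ends of the shift? Four do: C2, C8, C7 and N5.

Which carbon-carbon bonds of the chain change as drawn? C3-C2 rises to a double bond, C2-C8 drops to a single bond, and C8-C7 rises to a double bond.

What is new in the product, the azatriene? C6 now carries the former H3 beside its methyl group and is double bonded to nitrogen, C3 has become a methylene end, and neither N5 nor C7 bears a formal charge.

Counted from the reactant at its lowest located minimum: electronic energies, gas phase, geometries from B3LYP-D3(BJ)/def2-SVP throughout. 11.1 kcal/mol at B3LYP-D3(BJ)/def2-SVP, 14.3 kcal/mol at ωB97M-V/def2-TZVP: this step's barrier moves by +3.2 kcal/mol between the two. In its class the 166 steps computed alike have a median move of +2.8 kcal/mol; the middle eight tenths reach from +2.0 kcal/mol to +3.6 kcal/mol: this step lies inside that span. What carries over to a next step computed alike is the barrier at B3LYP-D3(BJ)/def2-SVP plus the class's median, with an allowance of 0.8 kcal/mol, as an estimate of the barrier at ωB97M-V/def2-TZVP: it held in eight of ten or more of these steps. Left as they are, this step's two barriers are 3.2 kcal/mol apart; the class's median added gives a sum of 13.9 kcal/mol, 0.4 kcal/mol away: within the allowance. The 166 steps counted include this step.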